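Take the step as drawn: `N#C[C:5]([CH:1]=[CH2:2])=[CH2:7].N#C[CH:8]=[CH2:4]>>N#C[C:5]1=[CH:1][CH2:2][CH2:4][C@@H:8](C#N)[CH2:7]1`. One cyano group stands on C5, an inner carbon of the diene, and the other stands on C8 of the alkene. The methylene ends of the diene are C2 and C7; C7 is bonded to C5, and C4 is the unsubstituted methylene end of the alkene. Two new bonds must form, C2-C4 and C7-C8, and the six-membered ring of the product then carries its cyano groups on C5 and C8, with C7 between them. In the same step C1-C5 rises to a double bond, while C2-C1, C5-C7 and C4-C8 each drop to a single bond. The step drawn here, read from left to right, is a Diels-Alder reaction.

What has to be known before any figure can be weighed? First, which structure it belongs to. The saddle point treated here is endo, with the cyano group on C8 as the reference, and at it the reacting atoms form a ring of six atoms. This saddle point and the minima on both sides were optimised at B3LYP-D3(BJ)/def2-SVP, and every other level is a single point on those geometries. How high is the saddle point, and how far does the figure depend on the level named?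

Unless something else is named, an energy here is an electronic energy at B3LYP-D3(BJ)/def2-SVP in the gas phase and a barrier is counted from the separated molecules. For the level of the geometry, the calculation finds a 14.0 kcal/mol barrier at B3LYP-D3(BJ)/def2-SVP in the gas phase, in electronic energy, above the separated molecules. A sceptic asks for a second opinion on the same saddle point, and the first single point returns a 16.4 kcal/mol barrier at M06-2X/6-31G(d)//B3LYP-D3(BJ)/def2-SVP in the gas phase, in electronic energy, above the separated molecules. The second single point returns an 18.2 kcal/mol barrier at M06-2X/6-311+G(d,p)//B3LYP-D3(BJ)/def2-SVP in the gas phase, in electronic energy, above the separated molecules.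

What of the two ends of the path? The energy of the step comes out as a -48.1 kcal/mol reaction energy at B3LYP-D3(BJ)/def2-SVP in the gas phase, in electronic energy, between the separate, relaxed molecules of the two sides. The first single point returns a -53.4 kcal/mol reaction energy at M06-2X/6-31G(d)//B3LYP-D3(BJ)/def2-SVP in the gas phase, in electronic energy, between the separate, relaxed molecules of the two sides. The second returns a -49.2 kcal/mol reaction energy at M06-2X/6-311+G(d,p)//B3LYP-D3(BJ)/def2-SVP in the gas phase, in electronic energy, between the separate, relaxed molecules of the two sides.

How large is each shift in the barrier, then, and in which direction? Taking the levels in the same order, from B3LYP-D3(BJ)/def2-SVP to M06-2X/6-31G(d)//B3LYP-D3(BJ)/def2-SVP the barrier, counted from the separated molecules, rises by 2.4 kcal/mol; both barriers are in electronic energy in the gas phase. For the remaining level, from B3LYP-D3(BJ)/def2-SVP to M06-2X/6-311+G(d,p)//B3LYP-D3(BJ)/def2-SVP the barrier, counted from the separated molecules, rises by 4.2 kcal/mol; both barriers are in electronic energy in the gas phase.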